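Question: how high is the barrier for the ring closure of `C[CH:7]=[C:8]=O` with `[O:6]=[CH:5]c1ccc(C(F)(F)F)cc1` to `C[C@H]1C(=O)O[C@H]1c1ccc(C(F)(F)F)cc1`, and by how many kcal/mol does that number move when the level of theory is changed?

Answer. Two new bonds are needed. C7-C5 forms between the methyl-bearing carbon of `C[CH:7]=[C:8]=O` and the aldehyde carbon of `FC(F)(F)c1ccc([CH:5]=[O:6])cc1`. C8-O6 forms between the carbonyl carbon of the first molecule and the aldehyde oxygen. C7-C8 drops to a single bond, and C5-O6 drops to a single bond as well. The four labelled atoms thus make up the four-membered ring of the product, with the methyl group on C7, the aryl group with its trifluoromethyl group on C5, and a carbonyl oxygen that stays on C8.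

The saddle point and the minima on both sides were optimised once; every other level is a single point on those geometries. For what comes next, the level is B3LYP-D3(BJ)/def2-SVP in the gas phase and the energies are given in electronic energy, unless something else is named; a barrier is counted from the separated molecules.

What does leaving out the dispersion term of the name do to the barrier? The calculation finds that going from B3LYP-D3(BJ)/def2-SVP to B3LYP/def2-SVP//B3LYP-D3(BJ)/def2-SVP, in electronic energy in the gas phase, raises the barrier, counted from the separated molecules, by 5.9 kcal/mol. What does the other basis set do? Here going from B3LYP-D3(BJ)/def2-SVP to B3LYP-D3(BJ)/def2-TZVP//B3LYP-D3(BJ)/def2-SVP, in electronic energy in the gas phase, raises the barrier, counted from the separated molecules, by 3.0 kcal/mol. Which way do the remaining three levels go? In the calculation, going from B3LYP-D3(BJ)/def2-SVP to M06-2X/def2-SVP//B3LYP-D3(BJ)/def2-SVP, in electronic energy in the gas phase, raises the barrier, counted from the separated molecules, by 4.4 kcal/mol. Next, going from B3LYP-D3(BJ)/def2-SVP to PBE0-D3(BJ)/def2-SVP//B3LYP-D3(BJ)/def2-SVP, in electronic energy in the gas phase, lowers the barrier, counted from the separated molecules, by 1.6 kcal/mol. Finally, going from B3LYP-D3(BJ)/def2-SVP to ωB97M-V/def2-TZVP//B3LYP-D3(BJ)/def2-SVP, in electronic energy in the gas phase, raises the barrier, counted from the separated molecules, by 5.9 kcal/mol.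

Now the barriers themselves, in the same order of levels. At the geometry's own level the calculation gives an 18.3 kcal/mol barrier in electronic energy above the separated molecules at B3LYP-D3(BJ)/def2-SVP in the gas phase. The single points then give a 24.2 kcal/mol barrier in electronic energy above the separated molecules at B3LYP/def2-SVP//B3LYP-D3(BJ)/def2-SVP in the gas phase. With the other basis set the result is a 21.4 kcal/mol barrier in electronic energy above the separated molecules at B3LYP-D3(BJ)/def2-TZVP//B3LYP-D3(BJ)/def2-SVP in the gas phase. The calculation then gives a 22.8 kcal/mol barrier in electronic energy above the separated molecules at M06-2X/def2-SVP//B3LYP-D3(BJ)/def2-SVP in the gas phase. After that comes a 16.7 kcal/mol barrier in electronic energy above the separated molecules at PBE0-D3(BJ)/def2-SVP//B3LYP-D3(BJ)/def2-SVP in the gas phase. The calculation closes the series with a 24.3 kcal/mol barrier in electronic energy above the separated molecules at ωB97M-V/def2-TZVP//B3LYP-D3(BJ)/def2-SVP in the gas phase.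

How does the product stand against the two separate molecules? At the geometry's own level the calculation gives a -30.6 kcal/mol reaction energy in electronic energy between the separate, relaxed molecules of the two sides at B3LYP-D3(BJ)/def2-SVP in the gas phase. For the other end of the series it gives a -32.4 kcal/mol reaction energy in electronic energy between the separate, relaxed molecules of the two sides at ωB97M-V/def2-TZVP//B3LYP-D3(BJ)/def2-SVP in the gas phase.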